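Two bonds have to be dealt with outright in `FC(F)(F)[S@:6]([CH2:5][CH:9]=[CH2:3])=[O:8]>>FC(F)(F)[S:6][O:8][CH2:3][CH:9]=[CH2:5]`: C3-O8 has to be made and C5-S6 has to be broken. As drawn, from left to right, this step is a [2,3]-sigmatropic rearrangement of an allylic sulfoxide or selenoxide (the Mislow-Evans type).

The reactant is an allyl trifluoromethyl sulfoxide. Its sulfur atom, S6, carries three drawn substituents: the trifluoromethyl group, the oxygen O8 through a double bond, and the methylene carbon C5 of the allyl chain. S6 is drawn with a defined configuration and is the one stereocentre of the molecule. The chain runs from C5 through the methine carbon C9 to the terminal methylene carbon C3, and its double bond lies between C9 and C3. C3 bears two hydrogens and no heteroatom. The trifluoromethyl group stays on S6 in the same step, and neither its carbon nor its three fluorines are among the reacting atoms.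

The new bond C3-O8 forms as C5-S6 breaks. Three other bonds change their drawn order: C9-C5 rises to a double bond, C3-C9 drops to a single bond, and S6-O8 drops to a single bond. Reactant and product are isomers, and neither drawn structure contains a ring. What is new in the product, a sulfenate ester, is an oxygen that links S6 to the allyl chain through C3, while C5 is now the terminal methylene carbon of the alkene. At the saddle point S6, O8, C3, C9 and C5 form a ring of five atoms.

Electronic energies in the gas phase, barriers from the reactant at its lowest located minimum; both levels on geometries from B3LYP-D3(BJ)/def2-SVP. +11.5 kcal/mol: by so much this step's barrier moves from B3LYP-D3(BJ)/def2-SVP, 10.9 kcal/mol, to ωB97M-V/def2-TZVP, 22.4 kcal/mol. The class's own record, 63 steps computed alike: a median move of +12.1 kcal/mol, eight of ten from +7.2 kcal/mol to +13.2 kcal/mol: this step lies inside that span. Add the class's median to a barrier at B3LYP-D3(BJ)/def2-SVP: in eight of ten or more of these steps the sum lay within 4.9 kcal/mol of the barrier at ωB97M-V/def2-TZVP; on a next step of the class allow for as much. For this step too the sum came within the allowance: 23.0 kcal/mol, 0.6 kcal/mol from its barrier at ωB97M-V/def2-TZVP; without the median added the miss is 11.5 kcal/mol; this step is itself among the 63 steps counted.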